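Student: Which bonds change in `C[C:3](=[O:9])/[CH:8]=[C:5](/c1cccc(F)c1)[CH3:1]>>C/[C:3]([OH:9])=[CH:8]/[C:5](c1cccc(F)c1)=[CH2:1]`, and what barrier does this step have?

Tutor: H1-O9 has to be made and H1-C1 has to be broken. As drawn, from left to right, this step is a [1,5] sigmatropic shift of hydrogen from a methyl group, cis to the carbonyl group, to the oxygen of an enone or enal, giving a dienol. Take the reactant atom by atom. C3 is the carbonyl carbon: it holds O9 by a double bond, carries a methyl group of its own, and is joined by a single bond to C8. C8 bears one hydrogen and is double-bonded to C5. C5 carries two groups: a fluorophenyl ring, with the fluorine meta to the ring carbon attached to C5, and the methyl carbon C1, one of whose three hydrogens is H1. The chain C1, C5, C8, C3, O9 links the atom that gives up H1 to the atom that receives it. In the dienol, C1-C5 rises to a double bond, and C1 is now a methylene end with two hydrogens. C8-C3 rises to a double bond, C5-C8 drops to a single bond, and C3-O9 drops to a single bond, with O9 now a hydroxy oxygen bearing the former H1.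

One level throughout, B3LYP-D3(BJ)/def2-SVP, geometries and harmonic frequencies included; 298.15 K, an ideal gas at 1 atm; in this class one molecule passes through the saddle point; each barrier is taken from the reactant at its lowest located minimum. The Gibbs free energy of activation is the electronic barrier plus the changes in zero-point energy and thermal enthalpy, plus the entropy term, which is minus the temperature times the change in entropy. This step's barrier goes from 26.3 kcal/mol in electronic energy to 24.9 kcal/mol in free energy: by -1.4 kcal/mol. A median correction of -1.6 kcal/mol comes from 225 counted steps of the class; the range -2.0 kcal/mol to -1.2 kcal/mol covers four of five; the step told here lies inside that range. Expect a further step's barrier in free energy to be its electronic barrier less 1.6 kcal/mol, with a margin of 0.4 kcal/mol, as in at least four of five counted steps of the class. Here: 24.7 kcal/mol with the median correction, 24.9 kcal/mol by the calculation: 0.2 kcal/mol apart, inside the margin.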